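I start with the drawing: `CC(C)/[CH:6]=[S+:7]/[O-:5].CN(C)C(=O)[CH:3]=[CH2:9]>>CC(C)[C@H:6]1[S:7][O:5][C@H:3](C(=O)N(C)C)[CH2:9]1`. C6 carries an isopropyl group and is double-bonded to S7. S7 also holds O5. C3 carries the dimethylcarbamoyl group, and C9 is a bare methylene end. The other member has the same sulfur partner and a different alkene, `[CH2:9]=[CH:3]c1ccc(Br)cc1`, with a 4-bromophenyl group on C3. That is my one change. It sits directly on a reacting atom.

What must happen? C6-C9 forms and O5-C3 forms. C6-S7 and C9-C3 drop to single bonds. The product ring holds five atoms: C6, S7, O5, C3 and C9.

Now I take the forecaster's line from the structures alone. The forecaster reasoned that the carbon end of the sulfine would attack C9 as the nucleophilic end. It reasoned that the carbonyl would pull electron density from C9 and ease that attack. The forecaster expected the aryl alkene to stay comparatively electron-neutral and less well matched to that carbon. The forecaster concluded that the dimethylcarbamoyl member should react more readily. It judged that the gap should stay limited, since the amide would be a weak acceptor and benzylic stabilisation would partly compensate.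

For the energies, energies are given in electronic energy at ωB97M-V/def2-TZVP//B3LYP-D3(BJ)/def2-SVP in the gas phase, unless something else is named, and a barrier is counted from the separated molecules. The members are compared by their exo transition states, and the endo ones are left out. The blind forecast that the dimethylcarbamoyl member would have the lower barrier holds: the barrier in electronic energy above the separated molecules at ωB97M-V/def2-TZVP//B3LYP-D3(BJ)/def2-SVP in the gas phase for the dimethylcarbamoyl member, 13.4 kcal/mol, is lower than that for the 4-bromophenyl member, 17.6 kcal/mol. On the size of the gap, the blind forecast of 2.5 kcal/mol for the gap by which the dimethylcarbamoyl member would lie below the other, both barriers taken in electronic energy above the separated molecules at ωB97M-V/def2-TZVP//B3LYP-D3(BJ)/def2-SVP in the gas phase, came out 1.7 kcal/mol too small, which counts as a hit.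

I put the two members side by side once more, with the group on C3 changed: the barrier in electronic energy above the separated molecules at ωB97M-V/def2-TZVP//B3LYP-D3(BJ)/def2-SVP in the gas phase of the 4-bromophenyl member lies 4.2 kcal/mol above that of the dimethylcarbamoyl member. The method used for the geometries has its own pair of numbers: the barrier in electronic energy above the separated molecules at B3LYP-D3(BJ)/def2-SVP in the gas phase for the 4-bromophenyl member, 6.0 kcal/mol, is higher than that for the dimethylcarbamoyl member, 1.2 kcal/mol.

Next I look inside each saddle point, one bond at a time. The bond orders are of Wiberg's kind, in the IAO basis, at B3LYP-D3(BJ)/def2-SVP. The changed group stands on C3, and I start with the bond that ends there. O5-C3 at the transition state of the dimethylcarbamoyl member, 2.31 Å, is shorter than that bond at the transition state of the 4-bromophenyl member, 2.41 Å. Then I take the other new bond, C6-C9, which ends on the neighbour of C3. The optimised structures show lengths of 2.06 Å for C6-C9 and 2.31 Å for O5-C3 at the transition state of the dimethylcarbamoyl member, against lengths of 2.09 Å for C6-C9 and 2.41 Å for O5-C3 at the transition state of the 4-bromophenyl member.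

How far has each bond come within its own member? At the transition state of the dimethylcarbamoyl member, O5-C3 is less advanced than C6-C9, and at the transition state of the 4-bromophenyl member, C6-C9 is further along than O5-C3. Across the pair, the two members are about the same in the C6-C9 distance, the share of its change in bond order that C6-C9 has made and the share of its change in bond order that O5-C3 has made, all at the transition state. I place the saddle points on the path as well: the transition state is early in both members.

Where does the step end? The reaction energy in electronic energy between the separate, relaxed molecules of the two sides at ωB97M-V/def2-TZVP//B3LYP-D3(BJ)/def2-SVP in the gas phase for the dimethylcarbamoyl member, -38.2 kcal/mol, is lower than that for the 4-bromophenyl member, -35.7 kcal/mol.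

Does the O5-C3 distance at the transition state go along with the barrier here?

In this pair the lower barrier in electronic energy above the separated molecules at ωB97M-V/def2-TZVP//B3LYP-D3(BJ)/def2-SVP in the gas phase goes with the shorter O5-C3 distance at the transition state.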